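A four-atom chain that has to bite its own tail. That was the forecaster's first thought on seeing `N/[CH:3]=[CH:8]/[CH:7]=[O:6]` and `N[CH:3]1[O:6][CH:7]=[CH:8]1`, and I start from there too.

I read the structures. The chain runs C3, C8, C7, O6. An amino group sits on C3. In the product these four atoms make a ring. C3-O6 forms. C3-C8 drops to a single bond. C7-C8 rises to a double bond. C7-O6 drops to a single bond. Four bonds change, and the reacting atoms form a ring of four at the transition state.

Now the forecaster's reasoning. The forecaster reasoned that closing so small a ring from an open conjugated chain should cost a great deal. It reasoned that the delocalization of the chain would be given up on the way. The forecaster thought the amino group would polarize the chain, with O6 expected to carry negative charge and C3 expected to carry positive charge. The closure should then have a polar flavour, and the forecaster held that this would ease the climb somewhat. On balance the forecaster expected a barrier that would still be high.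

Then the look of the saddle point. The forecaster assumed that the product would lie well above the reactant. It reasoned that the transition state should therefore look like the product. It expected the new carbon-oxygen contact to be fairly short, and it thought the attraction between the polarized ends would pull it in a little further.

Now I turn to the calculation. Geometry comes ahead of energy. The calculation gives C3-O6 at 1.94 Å at the transition state, and C3-O6 at 1.54 Å at the product end of the path. How far along is that bond? A convention is needed here: charges are IAO charges and bond orders are Wiberg bond orders in the IAO basis. By the calculation, C3-O6 has covered 52% of the way to its product bond order at the transition state. The charges at the two ends are the next thing I ask about. The calculation gives C3 with a charge of 0.05 e at the reactant end of the path and O6 with a charge of -0.44 e. At the saddle point it gives C3 with a charge of 0.17 e at the transition state and O6 with a charge of -0.49 e. As for the course of the path, along the path the bonds change in one stage.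

Now the energies. Another convention: what follows is electronic energy at B3LYP-D3(BJ)/def2-SVP in the gas phase wherever nothing else is named, with each barrier counted from the minimum at the reactant end of the path. The calculation gives a 38.9 kcal/mol barrier in electronic energy above the minimum at the reactant end of the path at B3LYP-D3(BJ)/def2-SVP in the gas phase. For the whole step it gives a reaction energy of 34.3 kcal/mol in electronic energy between the minima at the two ends of the path at B3LYP-D3(BJ)/def2-SVP in the gas phase.

I go through the verdicts one at a time. On the height of the climb: the blind forecast of 40.0 kcal/mol for the barrier in electronic energy above the minimum at the reactant end of the path at B3LYP-D3(BJ)/def2-SVP in the gas phase came out 1.1 kcal/mol too high, which counts as a hit. On the new bond: the blind forecast of 1.98 Å for C3-O6 at the transition state came out 0.04 Å too long, which counts as a hit. On where the saddle point lies: the blind forecast that the transition state would be late does not hold: the saddle point is central.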